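Notes to self on the boron shift. Start from the drawing: `CC(=O)c1ccc([B:7](C)[CH2:9][C:8]#[N:1])cc1>>CC(=O)c1ccc([B:7](C)[N:1]=[C:8]=[CH2:9])cc1`. B7 carries three groups: a methyl, an aryl ring and the cyanomethyl arm, attached through C9. C9 is joined to C8, and C8 is joined to N1 by a triple bond. On the right of the arrow, boron sits on N1 and C9 is a terminal methylene. As drawn, B7-N1 forms and B7-C9 breaks, C9-C8 rises to a double bond, and C8-N1 goes from triple to double.

The one change: the 4-acetylphenyl member, `C[B:7]([CH2:9][C:8]#[N:1])c1ccc(C(C)=O)cc1`, against the 4-nitrophenyl member, `C[B:7]([CH2:9][C:8]#[N:1])c1ccc([N+](=O)[O-])cc1`. The ring stands directly on B7, the atom that swaps partners. The varied group stands across that ring from B7 and touches none of the reacting atoms.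

The forecaster reasoned that the para group would tune how strongly boron accepts electrons. It reasoned that the decisive contact at the saddle point would be the lone pair of N1 reaching toward boron. A ring pulling electron density from boron should strengthen that incipient bond and lower the barrier. The forecaster thought both para groups would pull the same way and that the nitro group would pull harder. On that count the 4-nitrophenyl member should have the lower barrier. The forecaster judged that an effect passed through a benzene ring would leave a narrow gap between the two barriers.

Here the level is ωB97M-V/def2-TZVP//B3LYP-D3(BJ)/def2-SVP in the gas phase, energies are told in electronic energy and a barrier is measured from the reactant at its lowest located minimum, save where something else is named. Now the two barriers: the blind forecast that the 4-nitrophenyl member would have the lower barrier holds: the barrier in electronic energy above the reactant at its lowest located minimum at ωB97M-V/def2-TZVP//B3LYP-D3(BJ)/def2-SVP in the gas phase for the 4-nitrophenyl member, 25.0 kcal/mol, is lower than that for the 4-acetylphenyl member, 26.3 kcal/mol. The blind forecast of 1.2 kcal/mol for the gap by which the 4-nitrophenyl member would lie below the other, both barriers taken in electronic energy above the reactant at its lowest located minimum at ωB97M-V/def2-TZVP//B3LYP-D3(BJ)/def2-SVP in the gas phase, came out 0.1 kcal/mol too small, which counts as a hit. Read from the 4-acetylphenyl side, the barrier in electronic energy above the reactant at its lowest located minimum at ωB97M-V/def2-TZVP//B3LYP-D3(BJ)/def2-SVP in the gas phase of the 4-acetylphenyl member lies 1.3 kcal/mol above that of the 4-nitrophenyl member.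

Next, the transition state of each member. By bond order is meant the Wiberg bond order in the IAO basis, by charge the IAO charge, at B3LYP-D3(BJ)/def2-SVP. The varied ring stands on B7, and the bonds to ask about are the two at that atom: B7-N1, the new one, then B7-C9, the one being lost, and then the charges on the atoms they join. The two members are about the same in the share of its change in bond order that B7-N1 has made, the share of its change in bond order that B7-C9 has made, the charge on B7, the charge on C9 and the charge on N1, all at the transition state. Along the path, the transition state is central in both members.

Where the step ends: the reaction energy in electronic energy between the reactant and the product, each at its lowest located minimum at ωB97M-V/def2-TZVP//B3LYP-D3(BJ)/def2-SVP in the gas phase for the 4-nitrophenyl member, -1.8 kcal/mol, is lower than that for the 4-acetylphenyl member, -0.6 kcal/mol. Last entry, for later reference beside the gap above: the barrier in electronic energy above the reactant at its lowest located minimum at B3LYP-D3(BJ)/def2-SVP in the gas phase for the 4-acetylphenyl member, 26.7 kcal/mol, is higher than that for the 4-nitrophenyl member, 25.4 kcal/mol.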